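`C/[N+:9]([CH2-:1])=[CH:7]\[C:3](C)=O.CO[C:5]#[CH:6]>>CO[C:5]1=[CH:6][CH2:1][N:9](C)[C@@H:7]1[C:3](C)=O`

`C/[N+:9]([CH2-:1])=[CH:7]\[C:3](C)=O.COB(OC)[C:5]#[CH:6]>>COB(OC)[C:5]1=[CH:6][CH2:1][N:9](C)[C@@H:7]1[C:3](C)=O`

Taken from left to right as drawn, the one reaction is a 1,3-dipolar cycloaddition of an azomethine ylide to an alkyne and so is the other.

The single change between the two drawings is the group on C5: the methoxy member has a methoxy group there, bonded through oxygen, and the dimethoxyboryl member has a dimethoxyboryl group, bonded through boron. The left-hand side of each reaction holds two separate molecules. One is the azomethine ylide, identical in both members, with a negative charge on the methylene carbon C1, a positive charge on N9 and an acetyl group on C7. The other is the alkyne, with C5 joined to the terminal carbon C6 by a triple bond. The right-hand side holds one molecule with a five-membered ring. In both members, two bonds form, C7-C5 and C1-C6. No pair of bonded atoms comes apart. C5-C6 drops to a double bond, the carbon-nitrogen double bond of the ylide is a single bond in the ring, and the two formal charges are gone. The changed group sits directly on an atom whose bonds change, on both sides: on the alkyne carbon C5 on the left, and on the ring carbon C5 on the right, where C5 is bonded to C7 and double-bonded to C6.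

Structures are not part of the comparison: reactants and products are the gas-phase ones in both media; a difference of 1.0 kcal/mol or less is too close to call; above that, the lower reaction energy is the more negative or less positive one; what is compared throughout is the electronic reaction energy at B3LYP-D3(BJ)/def2-SVP; for both members the reaction energy is taken between the separate, relaxed molecules of the two sides, right-hand side less left-hand side.

For the reaction energy in the gas phase the calculation returns -79.4 kcal/mol for the methoxy member and -66.4 kcal/mol for the dimethoxyboryl member, so that the methoxy member lies 13.0 kcal/mol lower.

The methoxy member has a reaction energy of -74.2 kcal/mol in a conductor-like polarizable continuum model of acetonitrile, the dimethoxyboryl member one of -61.8 kcal/mol, so that the methoxy member lies 12.4 kcal/mol lower.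

The difference, the dimethoxyboryl member's reaction energy less the methoxy member's, is itself a reaction energy: that of a formal exchange, the dimethoxyboryl member's reaction run forwards and the methoxy member's run backwards.

On going from the gas phase to the conductor-like model of acetonitrile the reaction energy of the methoxy member shifts by +5.2 kcal/mol, the one of the dimethoxyboryl member by +4.6 kcal/mol: the difference goes from +13.0 kcal/mol to +12.4 kcal/mol, a change of 0.6 kcal/mol.

Within the class (545 counted pairs from 374 reactions), the median sizes are 4.2 kcal/mol for the shift of a reaction energy and 0.8 kcal/mol for the change of a difference; in eight pairs out of ten the change stays at 1.5 kcal/mol or less; 468 pairs can be ranked in the gas phase, and in the conductor-like model of acetonitrile the ranking is unchanged in 444, reversed in none and lost, as too close, in 24; this pair is part of that count.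

For a pair of the class that was not counted, the difference in the conductor-like model of acetonitrile can be put equal to the one in the gas phase, a rule that is off by 1.5 kcal/mol or less eight times out of ten; in 444 of the 468 ranked pairs the lower member stays the same; the 0.8 kcal/mol of a difference compares with 4.2 kcal/mol for a reaction energy on its own: at least double; what is measured is the change of medium, not the error of the continuum model.

For this pair the rule is off by 0.6 kcal/mol, a miss within the 1.5 kcal/mol that covers eight pairs in ten; and the methoxy member keeps the lower reaction energy from the gas phase to the conductor-like model of acetonitrile.

How often such an estimate holds was counted on some computed cases of the class; for further cases it may hold less often.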